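`C/[N+:1]([CH2-:7])=[CH:2]/c1ccc(F)cc1.CS[C:8]#[CH:4]`

Two bonds have to be made, C2-C8 and C7-C4, and none has to be broken outright, in the reaction as drawn: `C/[N+:1]([CH2-:7])=[CH:2]/c1ccc(F)cc1.CS[C:8]#[CH:4]>>CS[C:8]1=[CH:4][CH2:7][N:1](C)[C@@H:2]1c1ccc(F)cc1`. As drawn, from left to right, this step is a 1,3-dipolar cycloaddition of an azomethine ylide to an alkyne.

On the left stand two molecules. The ylide `[CH2-:7]/[N+:1](C)=[CH:2]\c1ccc(F)cc1` is a chain of three heavy atoms, C7, N1 and C2. C7 is a methylene end with a formal negative charge. N1 has a formal positive charge and carries a methyl group. C2 carries one hydrogen and a para-fluorophenyl group, and a double bond joins it to N1. The alkyne `[CH:4]#[C:8]SC` has its triple bond between C8 and C4: C8 carries a methylthio group through sulfur, and C4 carries one hydrogen at the end of the chain.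

On the right stands one neutral molecule, `CS[C:8]1=[CH:4][CH2:7][N:1](C)[C@@H:2]1c1ccc(F)cc1`, with a ring of five atoms: N1, C2, C8, C4 and C7. C2-C8 forms between the carbon with the aryl group and the carbon with sulfur. C7-C4 forms between the methylene end and the hydrogen-bearing alkyne carbon. C2-N1 drops to a single bond, and C8-C4, triple on the left, is a double bond on the right. N1 and C7 carry no formal charge in the product, where N1 is an amine nitrogen with three single bonds. C2 is now a stereocentre, drawn as one configuration.

By reaction energy is meant the difference between the separate, relaxed molecules of the two sides; electronic energies in the gas phase are used throughout; only the level of the energy changes: the geometries are those of B3LYP-D3(BJ)/def2-SVP. The reaction energy of this step is -82.6 kcal/mol at M06-2X/def2-TZVP, -88.8 kcal/mol at ωB97M-V/def2-TZVP: a shift of -6.2 kcal/mol. Over 482 counted steps of this class, the median shift is -5.5 kcal/mol and eight of ten fall between -6.7 kcal/mol and -4.3 kcal/mol; this step, one of those counted, lies inside that span. For a further step of this class, take 5.5 kcal/mol off its reaction energy at M06-2X/def2-TZVP to estimate the one at ωB97M-V/def2-TZVP, give or take 1.2 kcal/mol (how far the span above reaches from its median); the margin tells how well the one level can stand in for the other in this class, not how accurate either is. For this step the rule yields -82.6 kcal/mol less 5.5 kcal/mol, that is -88.1 kcal/mol; at ωB97M-V/def2-TZVP the calculation gives -88.8 kcal/mol; the difference, 0.7 kcal/mol, is inside the margin.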